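`N#CC[N:8]=[N+:1]=[N-:5].CC(C)[C:2]1=[CH:7]CCC1`

What happens to the ring closure between an azide and this cyclopentene when the cyanomethyl group on the azide is exchanged for a methyl group?

Only one thing differs between your two reactions: the group on N8. The three nitrogens of the azide chain and the alkene partner are common to both. Here is the cyanomethyl member, `N#CC[N:8]=[N+:1]=[N-:5].CC(C)[C:2]1=[CH:7]CCC1>>CC(C)[C@@:2]12CCC[C@@H:7]1[N:8](CC#N)[N:1]=[N:5]2`, and here is the methyl member, `C[N:8]=[N+:1]=[N-:5].CC(C)[C:2]1=[CH:7]CCC1>>CC(C)[C@@:2]12CCC[C@@H:7]1[N:8](C)[N:1]=[N:5]2`.

Read the drawings atom by atom. N8 is the substituted end of the azide chain, N1 is its middle atom and N5 is its terminal atom. On the alkene, C2 carries the isopropyl group and C7 carries a hydrogen, and both belong to the five-membered carbon ring. Two bonds form: N8-C7 and N5-C2. C7-C2 drops to a single bond, and N8-N1 drops to a single bond too. The varied group therefore stands directly on an atom that gains a bond, with N5 at the other end of the chain.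

That leaves three open questions. Does the exchange at N8 touch the barrier, and in which direction? What happens at N8-C7, the new bond at the changed atom, and then at N5-C2? Where does each reaction end?

Begin with the barrier. For all the energies here, unless something else is named, barriers are counted from the separated molecules and given in electronic energy, in the gas phase, at ωB97M-V/def2-TZVP//B3LYP-D3(BJ)/def2-SVP. Taking the members in the order of your question, from the cyanomethyl member to the methyl member the barrier in electronic energy above the separated molecules at ωB97M-V/def2-TZVP//B3LYP-D3(BJ)/def2-SVP in the gas phase goes up by 2.4 kcal/mol, from 17.4 kcal/mol to 19.8 kcal/mol.

Now look at the transition state of each member, where the reacting atoms N8, N1, N5, C2 and C7 form a ring of five atoms. To follow the bonds we need a measure, and the bond orders are of Wiberg's kind, in the IAO basis, at B3LYP-D3(BJ)/def2-SVP. Take N8-C7, the bond at the atom that carries the change, and then N5-C2: how much of its change in bond order has each made in the cyanomethyl member, and how much in the methyl member? The two members are about the same in the mean share of their change in bond order that the two forming bonds have made, the share of its change in bond order that N8-C7 has made, the share of its change in bond order that N5-C2 has made and the synchronicity, all at the transition state. And where does each saddle point stand on the path? In the calculation, the transition state is early in both members.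

Then comes the end of the path. Each member closes a new five-membered ring of N8, N1, N5, C2 and C7, which shares C2 and C7 with the carbon ring, and the varied group stays on N8. How do the two reaction energies compare? The reaction energy in electronic energy between the separate, relaxed molecules of the two sides at ωB97M-V/def2-TZVP//B3LYP-D3(BJ)/def2-SVP in the gas phase for the methyl member, -35.5 kcal/mol, is higher than that for the cyanomethyl member, -38.8 kcal/mol.

Finally, set the barriers from the method behind the geometries beside the pair you have already seen; how far the effect hangs on the method is for you to judge. In this pair, the barrier in electronic energy above the separated molecules at B3LYP-D3(BJ)/def2-SVP in the gas phase for the cyanomethyl member, 10.4 kcal/mol, is lower than that for the methyl member, 13.3 kcal/mol.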